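`FC(F)(F)[C:3]#[CH:8].Cl[B:9](c1ccccc1)[Cl:6]`

C3-B9, C8-Cl6 and B9-Cl6 are the bonds to settle in `FC(F)(F)[C:3]#[CH:8].Cl[B:9](c1ccccc1)[Cl:6]>>FC(F)(F)/[C:3](=[CH:8]/[Cl:6])[B:9](Cl)c1ccccc1`. C3-B9 forms, C8-Cl6 forms, and B9-Cl6 breaks. On the left stand an alkyne with a trifluoromethyl group on C3 and a boron atom, B9, that carries a phenyl ring and two chlorines. On the right, B9 is bonded to C3 and Cl6 to C8, and the phenyl ring and the other chlorine remain on B9. C3-C8 is drawn triple on the left and double on the right.

The step drawn here, read from left to right, is a haloboration of an alkyne, boron and the halogen adding to one side over four centres.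

How high is the saddle point between these two ends, and which of its several correct values does the word barrier mean? Unless the sentence names something else, read every energy as electronic energy at ωB97M-V/def2-TZVP on geometries from B3LYP-D3(BJ)/def2-SVP in the gas phase and every barrier as measured from the separated molecules. On that reading, the calculation gives a 23.5 kcal/mol barrier at ωB97M-V/def2-TZVP//B3LYP-D3(BJ)/def2-SVP in the gas phase, in electronic energy, above the separated molecules.

What becomes of this value once vibrations enter? With zero-point energy included, the saddle point stands at a 23.6 kcal/mol barrier at ωB97M-V/def2-TZVP//B3LYP-D3(BJ)/def2-SVP in the gas phase, in electronic energy with zero-point energy, above the separated molecules. Going from electronic energy to electronic energy with zero-point energy at B3LYP-D3(BJ)/def2-SVP in the gas phase moves the barrier, counted from the separated molecules, by 0.1 kcal/mol: the two values count as about the same.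

And the enthalpy? The enthalpy of activation is the heat taken up at constant pressure in going from the reactants to the transition state. The computed value is a 23.4 kcal/mol barrier at ωB97M-V/def2-TZVP//B3LYP-D3(BJ)/def2-SVP in the gas phase, in enthalpy, above the separated molecules.

Where does free energy place the same saddle point? The calculation arrives at a 35.3 kcal/mol barrier at ωB97M-V/def2-TZVP//B3LYP-D3(BJ)/def2-SVP in the gas phase, in free energy (harmonic, 1 atm), above the separated molecules. Going from electronic energy to free energy (harmonic, 1 atm) at B3LYP-D3(BJ)/def2-SVP in the gas phase raises the barrier, counted from the separated molecules, by 11.8 kcal/mol.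

Does the treatment of the low modes matter? Handled after Grimme, they give a 36.5 kcal/mol barrier at ωB97M-V/def2-TZVP//B3LYP-D3(BJ)/def2-SVP in the gas phase, in free energy (low modes after Grimme, 1 atm), above the separated molecules.

The standard state is the remaining choice among the kinds of energy. With harmonic modes it yields a 33.4 kcal/mol barrier at ωB97M-V/def2-TZVP//B3LYP-D3(BJ)/def2-SVP in the gas phase, in free energy (harmonic, 1 M), above the separated molecules. With the Grimme treatment it yields a 34.6 kcal/mol barrier at ωB97M-V/def2-TZVP//B3LYP-D3(BJ)/def2-SVP in the gas phase, in free energy (low modes after Grimme, 1 M), above the separated molecules.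

Now keep the geometries and change the level of theory: what does each level give? Side by side, the barrier in electronic energy above the separated molecules in the gas phase, always with the saddle point and the minima on both sides as optimised at B3LYP-D3(BJ)/def2-SVP, comes to 19.2 kcal/mol at B3LYP-D3(BJ)/def2-SVP, 24.1 kcal/mol at M06-2X/6-311+G(d,p), 16.2 kcal/mol at PBE0-D3(BJ)/def2-SVP, 21.6 kcal/mol at ωB97X-D/def2-SVP and 23.5 kcal/mol at ωB97M-V/def2-TZVP.

How does each level stand against the one that supplied the geometries? From B3LYP-D3(BJ)/def2-SVP to M06-2X/6-311+G(d,p)//B3LYP-D3(BJ)/def2-SVP the barrier, counted from the separated molecules, rises by 4.9 kcal/mol; both barriers are in electronic energy in the gas phase. For the next level, from B3LYP-D3(BJ)/def2-SVP to PBE0-D3(BJ)/def2-SVP//B3LYP-D3(BJ)/def2-SVP the barrier, counted from the separated molecules, falls by 3.0 kcal/mol; both barriers are in electronic energy in the gas phase. From B3LYP-D3(BJ)/def2-SVP to ωB97X-D/def2-SVP//B3LYP-D3(BJ)/def2-SVP the barrier, counted from the separated molecules, rises by 2.4 kcal/mol; both barriers are in electronic energy in the gas phase.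

Where does the step lead, once the chlorine has moved from boron to carbon?

The path has a -18.1 kcal/mol reaction energy at B3LYP-D3(BJ)/def2-SVP in the gas phase, in electronic energy, between the minima at the two ends of the path. The step shows a -16.6 kcal/mol reaction energy at ωB97M-V/def2-TZVP//B3LYP-D3(BJ)/def2-SVP in the gas phase, in electronic energy, between the minima at the two ends of the path.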